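Look at the reaction as drawn, `CC(=O)c1ccc([C@:4]2(C)[CH2:6][C:9](=O)[O:2]2)cc1>>CC(=O)c1ccc([C:4](C)=[CH2:6])cc1.O=[C:9]=[O:2]`, and read off what sits on the labelled atoms: C4 carries a methyl group and a benzene ring, and that ring has an acetyl group at the position opposite C4. As drawn, from left to right, this step is a loss of carbon dioxide from a beta-lactone ([2+2] cycloreversion to an alkene).

What do you see in the reactant, `CC(=O)c1ccc([C@:4]2(C)[CH2:6][C:9](=O)[O:2]2)cc1`? You see a ring of four atoms, running C4, C6, C9, O2 and joined from O2 back to C4. C4 holds four different groups: the methyl group, the benzene ring, C6 and O2. It is a stereocentre, and the drawing gives its configuration. C6 is a methylene carbon with two hydrogens, set between C4 and C9. C9 is the carbonyl carbon of the lactone: it holds a doubly bonded oxygen that bears no label, plus single bonds to C6 and O2. O2 is the ring oxygen, with single bonds to C9 and C4.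

Which bonds change? Two ring bonds that share no atom break: C6-C9 breaks, and C4-O2 breaks. And the other two ring bonds? C6-C4 rises to a double bond, and O2-C9 rises to a double bond.

What stands on the right? Two molecules stand there. In the alkene, `[CH2:6]=[C:4](C)c1ccc(C(C)=O)cc1`, C4 bears the methyl group, the benzene ring and a double bond to C6, which is a terminal methylene, and C4 is no stereocentre. In carbon dioxide, `O=[C:9]=[O:2]`, C9 bears O2 and the unlabelled oxygen, each through a double bond.

Which parts stand outside these changes? The methyl group, the acetyl group and the benzene ring appear on the right as they are drawn on the left, and C6 keeps both its hydrogens.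

B3LYP-D3(BJ)/def2-SVP, gas phase, for energies, geometries and harmonic frequencies alike; in this class one molecule passes through the saddle point, and both barriers count from the reactant at its lowest located minimum. Zero-point energy is what a molecule's vibrations keep at absolute zero; a barrier takes in its change from starting point to saddle point. The barrier goes from 32.6 kcal/mol in electronic energy to 30.3 kcal/mol with zero-point energy: by -2.3 kcal/mol. 170 reactions of the class are counted: their median correction is -2.4 kcal/mol, and four of five run from -2.8 kcal/mol to -2.0 kcal/mol. What to try on a further reaction of the class: take off 2.4 kcal/mol, allow a margin of 0.4 kcal/mol; at least four cases in five stayed inside that. Here: 32.6 kcal/mol less 2.4 kcal/mol leaves 30.2 kcal/mol, against 30.3 kcal/mol computed: 0.1 kcal/mol apart, inside the margin.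

How often such an estimate holds was counted on some computed cases of the class; for further cases it may hold less often.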